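Start with what sits where. `Clc1ccc([N:8]=[N+:5]=[N-:4])cc1` is an aryl azide. N8 carries the chlorophenyl ring, with the chlorine on the ring carbon opposite N8. N5 is the middle nitrogen of the chain and is drawn with the plus charge, and N4 is the bare end with the minus charge. `FC(F)(F)C[C:9]#[CH:3]` is a terminal alkyne. C9 carries the trifluoroethyl group, a methylene with a trifluoromethyl group on it, and C3 carries a hydrogen. So each partner has a substituted end and a bare end, and there are two ways to put them together.

Both ways close a five-membered ring with three nitrogens in a row, a triazole, and each way forms two new bonds. One way is the substituted carbon at substituted nitrogen path, drawn as `Clc1ccc([N:8]=[N+:5]=[N-:4])cc1.FC(F)(F)C[C:9]#[CH:3]>>FC(F)(F)C[c:9]1[n:8](-c2ccc(Cl)cc2)[n:5][n:4][cH:3]1`. Here N8-C9 forms and N4-C3 forms, giving `FC(F)(F)C[c:9]1[cH:3][n:4][n:5][n:8]1-c1ccc(Cl)cc1`. In this triazole the aryl ring and the trifluoroethyl group stand on neighbouring ring atoms, N8 and C9. The other way is the substituted carbon at terminal nitrogen path, drawn as `Clc1ccc([N:8]=[N+:5]=[N-:4])cc1.FC(F)(F)C[C:9]#[CH:3]>>FC(F)(F)C[c:9]1[n:4][n:5][n:8](-c2ccc(Cl)cc2)[cH:3]1`. Here N8-C3 forms and N4-C9 forms, giving `FC(F)(F)C[c:9]1[cH:3][n:8](-c2ccc(Cl)cc2)[n:5][n:4]1`. In this triazole C3 lies between the ring atoms that hold the two groups, and it keeps its hydrogen. Anyone planning to make one of these two isomers wants to know how far apart the two paths lie.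

The forecaster reasoned that the trifluoromethyl group would pull weakly on the alkyne through the methylene. It supposed that this pull should pair C3 with N4 and C9 with N8, which is probably mistaken, as such a pull would usually pair C3 with N8, the azide's nucleophilic end. The forecaster thought that the aryl ring and the trifluoroethyl group would get in each other's way on neighbouring atoms. It reasoned that the other path would keep the two groups apart. The forecaster judged that this contact would count for more than the weak pull. The forecaster expected that the substituted carbon at terminal nitrogen path would have the lower barrier.

Energies are given in electronic energy at ωB97M-V/def2-TZVP//B3LYP-D3(BJ)/def2-SVP in the gas phase and a barrier is counted from the separated molecules, unless something else is named. The blind forecast that the substituted carbon at terminal nitrogen path would have the lower barrier does not hold: the barrier in electronic energy above the separated molecules at ωB97M-V/def2-TZVP//B3LYP-D3(BJ)/def2-SVP in the gas phase on the substituted carbon at terminal nitrogen path, 19.2 kcal/mol, and that on the substituted carbon at substituted nitrogen path, 19.4 kcal/mol, are about the same.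

The next thing to look at is the geometry at the top of each path. Bond orders are Wiberg bond orders in the IAO basis, at B3LYP-D3(BJ)/def2-SVP. Take the path that joins C9 to N8. Its saddle point has 2.25 Å for N8-C9 and 2.09 Å for N4-C3 at the transition state of the substituted carbon at substituted nitrogen path. Comparing the two distances in that structure, N4-C3 at the transition state of the substituted carbon at substituted nitrogen path, 2.09 Å, is shorter than N8-C9, 2.25 Å. In terms of bond order, N8-C9 has covered 20% of the way to its product bond order at the transition state of the substituted carbon at substituted nitrogen path, and N4-C3 has covered 25% of the way to its product bond order.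

Now the path that joins C9 to N4. Its saddle point has 2.20 Å for N8-C3 and 2.17 Å for N4-C9 at the transition state of the substituted carbon at terminal nitrogen path. By bond order, N8-C3 has covered 22% of the way to its product bond order, and N4-C9 has covered 22% of the way to its product bond order. N4-C9 and N8-C3 are about equally far along at the transition state of the substituted carbon at terminal nitrogen path. For the position of the two saddle points along their paths, the transition state is early in both paths.

Back to the question of the two isomers. Setting the two barriers side by side, the barrier in electronic energy above the separated molecules at ωB97M-V/def2-TZVP//B3LYP-D3(BJ)/def2-SVP in the gas phase of the substituted carbon at substituted nitrogen path and that of the substituted carbon at terminal nitrogen path lie 0.2 kcal/mol apart, which counts as about the same. The substituted carbon at terminal nitrogen path and the substituted carbon at substituted nitrogen path lie too close to name a winner.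

Both paths end in a triazole. The next thing to ask about is the energy of each finished ring. The reaction energy in electronic energy between the separate, relaxed molecules of the two sides at ωB97M-V/def2-TZVP//B3LYP-D3(BJ)/def2-SVP in the gas phase on the substituted carbon at terminal nitrogen path, -73.7 kcal/mol, is lower than that on the substituted carbon at substituted nitrogen path, -71.6 kcal/mol. A final look at the barriers closes the account: the barrier in electronic energy above the separated molecules at B3LYP-D3(BJ)/def2-SVP in the gas phase on the substituted carbon at terminal nitrogen path, 13.6 kcal/mol, and that on the substituted carbon at substituted nitrogen path, 13.5 kcal/mol, are about the same.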